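Look at the drawing with me, and start with the labelled atoms: `n1c(n([C@H]2[C@@H]([C@@H]([C@H](O2)COC(C)=O)OC(=O)C)OC(=O)C)c2cc(c(Cl)[c:7](c12)[Cl:4])Cl)Cl.C[S-:6]>>C(=O)(C)O[C@H]1[C@H]([C@H](n2c3c([c:7](c(c(Cl)c3)Cl)[S:6]C)nc2Cl)O[C@@H]1COC(=O)C)OC(=O)C.[Cl-:4]`. What sits on and around C7? You can read off that C7 is a carbon of the six-membered ring and carries Cl4. One neighbour of C7 bears another chlorine. The other neighbour is a ring-fusion carbon, bonded to the ring nitrogen that has no substituent. The second nitrogen of the five-membered ring carries the sugar with its three acetyl ester groups, and the carbon between the two nitrogens bears a chlorine too. S6 of the methanethiolate carries the negative charge.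

Which bonds have to change? C7-S6 forms and C7-Cl4 breaks, and Cl4 appears as chloride on the product side. As drawn, the step is an attack of an anionic nucleophile at a halogen-bearing aromatic carbon.

What would you expect from the structures alone? The forecaster reasoned that the neighbouring chlorines and the chlorine-bearing imidazole ring would make C7 open to attack. It expected a single saddle point in which sulfur and chlorine share C7. It pictured a balanced structure with C7-S6 stretched beyond a finished bond and C7-Cl4 stretched beyond its reactant length. The forecaster thought that the anion would lose some of its binding to hydrogens of the substrate. It reasoned that charge spread over the ring would pay back only part of that loss.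

Now for the calculation. The source of energies and coordinates is OrbMol v2 (a neural network potential). Throughout, the measure is gas-phase electronic energy, from the partners' complex, save where noted. Bond orders (Wiberg) and charges are from GFN2-xTB.

How long are the two bonds at the transition state? The computed structure has lengths of 2.48 Å for C7-S6 and 1.75 Å for C7-Cl4 in the transition state. On the sulfur side, the forecast of 2.20 Å for C7-S6 lay 0.28 Å too short. The guess of 2.02 Å for C7-Cl4 ended up 0.27 Å too long.

What do you set beside those lengths? The reactant shows C7-Cl4 measuring 1.72 Å at the start of the path, and the product shows a C7-S6 distance of 1.77 Å at the path's end.

And the bond orders? The saddle point has C7-S6 with a bond order of 0.35 at the transition state and C7-Cl4 with a bond order of 0.96.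

Which partner gives electrons? The methanethiolate has given up charge at the transition state, and the substrate has taken up charge at the saddle point.

How high is the climb? The computation shows a barrier of 25.5 kcal/mol. The blind forecast of 16.0 kcal/mol for the barrier came out 9.5 kcal/mol too low. One initial conformer underlies the barrier.

And where does the step finish? The products stand at a -30.8 kcal/mol reaction energy from start to end of the path, the products lying together as one complex. The potential was fitted to ωB97M-V with def2-TZVPD. The energy of the saddle point was lowered by three tenths of a kcal/mol, to match DFT on similar steps.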